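`[CH:2]#[N+:3][O-:7].CO/[CH:5]=[CH:8]/C=O`

In the structures as drawn, the carbon C2 of `[CH:2]#[N+:3][O-:7]` carries one hydrogen and no further group, while each alkene carbon of `CO/[CH:5]=[CH:8]/C=O` carries one hydrogen and one substituent. C5 bears a methoxy group, attached through its oxygen. C8 bears a formyl group, attached through the carbonyl carbon. Across the alkene, these two groups stand trans to one another, and C5 is the beta carbon of the unsaturated aldehyde.

The partner of this aldehyde is an unbranched chain of three heavy atoms, C2, N3 and O7. Its two ends are the hydrogen-bearing carbon and the oxygen, with a triple bond from C2 to N3, a formal positive charge on N3 and a formal negative charge on O7.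

Two bonds form: C2-C8 joins the carbon end of the chain to the alkene carbon that holds the formyl group, and O7-C5 joins the oxygen end to the alkene carbon that holds the methoxy group. The triple bond C2-N3 drops to a double bond, and the double bond C8-C5 drops to a single bond.

The product is `CO[C@H:5]1[O:7][N:3]=[CH:2][C@@H:8]1C=O`, an isoxazoline whose ring of five atoms runs O7, N3, C2, C8, C5 and back to O7. It has no formal charges. C2 keeps its hydrogen and is now a ring carbon double-bonded to N3. C8 keeps its hydrogen and its formyl group and sits between C2 and C5. C5 keeps its hydrogen and its methoxy group and is also bonded to the ring oxygen O7, so it carries two oxygens. The methoxy and formyl groups thus end up on neighbouring ring carbons, and both of these carbons are stereocentres as drawn.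

A card of this reaction's class is counted over 40 reactions that we have computed ourselves, each with a path that joins its two ends; each is, as drawn, a 1,3-dipolar cycloaddition of a nitrile oxide to an alkene; all of them pair a nitrile oxide with an (E)-1,2-disubstituted alkene, come from parent structures in which the group on the nitrile oxide's carbon and the (E) group on the beta carbon of the enal are varied, and have 9 to 11 non-hydrogen atoms in all. Energies are electronic energies at ωB97M-V/def2-TZVP//B3LYP-D3(BJ)/def2-SVP in the gas phase; a barrier counts from the separated molecules. The card's barriers have a median of 11.9 kcal/mol; eight of ten lie between 8.7 kcal/mol and 16.8 kcal/mol. With each member left out in turn, the median of the others misses its barrier by 2.6 kcal/mol on the mean and comes within two kcal/mol for 45% of them. The card's estimate for this reaction, made without it, comes to 11.8 kcal/mol. Its calculated barrier is 13.8 kcal/mol. This barrier lies inside the span in which eight of ten of the card's barriers lie. The estimate came out 2.0 kcal/mol too low, a miss smaller than the card's mean error of 2.6 kcal/mol. At the saddle point, for C2-C8 the card's middle eight tenths run from 2.07 Å to 2.26 Å, the card's estimate is 2.17 Å, the calculated length 2.16 Å; for O7-C5 the card's middle eight tenths run from 2.21 Å to 2.47 Å, the card's estimate is 2.35 Å, the calculated length 2.39 Å. As judged by how far its bonds have changed, the saddle point is early.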